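Student: For `CC[N@H+:9](CC#CCCC(=O)[C@](O)(c1ccccc1)C1CC1)[C@:4](C)(Oc1ccccc1)[O-:10].[c:11]1(=[O:6])cccc[nH:3]1>>c1c([C@](C2CC2)(C(=O)CCC#CC[N:9](CC)[C@@:4]([OH:10])(Oc2ccccc2)C)O)cccc1.[c:11]1([OH:6])[n:3]cccc1`, which bonds change, and what does the transition state look like?

Tutor: Two bonds have to form, O10-H3 and H9-O6, and two have to break, N9-H9 and N3-H3. Now read the left side. In the substrate, N9 bears the positive charge and carries H9, an ethyl group, and the long chain with its triple bond and ketone. N9 is also bonded to C4. That carbon carries a methyl group, a phenoxy group and O10, and O10 bears the negative charge. In the pyridone, N3 carries H3, and its neighbour C11 carries O6 as a carbonyl oxygen. So the pyridone gives H3 to O10 and takes H9 from N9. In the products, O10 bears the former H3, O6 bears the former H9, and N3 no longer bears a hydrogen. Both formal charges of the substrate are gone, and each molecule on the right is neutral. What happens here is a proton relay through 2-pyridone that turns a zwitterionic tetrahedral adduct into the neutral one.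

Several questions are open. How long are the four bonds to hydrogen in the transition state, and what are their bond orders? What do the neighbouring bonds around C4 and in the pyridone look like there? How high is the step, and where do the two sides lie against each other?

Take the lengths. The two bonds to be broken show an N9-H9 length of 1.04 Å at the reactant end of the path and an N3-H3 distance of 1.04 Å at the reactant end. The two bonds to be made show O10-H3 of length 0.99 Å at the product end and an H9-O6 distance of 0.99 Å at the path's product end. Which oxygen has its incoming hydrogen closer at the transition state? O10-H3 at the saddle point, 1.16 Å, is shorter than H9-O6, 1.44 Å. And which nitrogen has its departing hydrogen closer? N9-H9 at the saddle point, 1.12 Å, is shorter than N3-H3, 1.35 Å.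

Next, the bond orders. Wiberg bond orders come from GFN2-xTB. The two bonds to H3 carry an O10-H3 bond order of 0.51 in the transition structure and an N3-H3 bond order of 0.36. The two bonds to H9 carry an H9-O6 bond order of 0.22 and an N9-H9 bond order of 0.66. Around C4, the computation yields a C4-O10 bond order of 1.15 and an N9-C4 bond order of 0.81. In the pyridone there is an O6-C11 bond order of 1.37.

Now for the energies. Counting starts at the starting minimum, in gas-phase free energy (low modes treated after Grimme, 1 atm and 298 K), unless noted; at the start of the path the molecules form a single complex. Behind structures and energies stands a neural network potential, OrbMol v2. How high is the step? The computation yields a barrier of 2.5 kcal/mol. And how do the two sides compare? For the whole step it computes a -2.8 kcal/mol reaction energy, from start to end of the path, where the products stay together as one complex. The path started from one initial conformer. The potential mimics ωB97M-V with def2-TZVPD. A correction fitted to DFT on related steps lowered the energy of the saddle point by three tenths of a kcal/mol.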